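How do the two molecules in `COc1ccc([CH:2]=[N+:8]=[N-:3])cc1.CS[CH:7]=[CH2:5]>>COc1ccc([C@@H:2]2[N:8]=[N:3][CH2:5][C@H:7]2SC)cc1` become the ring on the right, and how high is the barrier on the way?

Two bonds have to be made, C2-C7 and N3-C5, and two bonds drop to a single bond, C2-N8 and C7-C5. Nothing on that list breaks outright, so every atom of both reactants is still present in the product. N8-N3 is drawn as a double bond on both sides of the arrow.

Let us take the partners one at a time. In `COc1ccc([CH:2]=[N+:8]=[N-:3])cc1` the carbon C2 carries one hydrogen and a benzene ring with a methoxy group para to it. C2 is double-bonded to N8, which in turn is double-bonded to the terminal N3. N8 bears a formal plus charge and N3 a formal minus charge. In `CS[CH:7]=[CH2:5]` the double bond joins C7, which carries one hydrogen and the methylthio group, to C5, the methylene end.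

So the diazo partner brings a chain of three atoms, C2, N8 and N3, and the alkene brings two, C7 and C5. Join the ends of the chain to the ends of the alkene and a ring closes. The drawing fixes the pairing: C2 goes to C7, and N3 goes to C5.

Now read the product, `COc1ccc([C@@H:2]2[N:8]=[N:3][CH2:5][C@H:7]2SC)cc1`. Its ring has five atoms and runs C2, N8, N3, C5, C7 and back to C2. C2 keeps its hydrogen and its methoxy-bearing benzene ring. C7 keeps its hydrogen and the methylthio group. C5 stays a methylene group, now bonded to N3 and C7. N8 and N3 stand in the ring joined by a double bond, and their formal charges are gone. C2 and C7 are neighbours, and both are drawn as stereocentres. No hydrogen moves anywhere in this drawing.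

C2-C7 and N3-C5 form in the same step, and at the saddle point the reacting atoms form a ring of five atoms. How high is that saddle point?

Each number in a solvent rests on single points at the gas-phase geometries, in electronic energy at B3LYP-D3(BJ)/def2-SVP, and is set against the gas phase; the barrier is counted from the complex of the two partners; up to 0.5 kcal/mol counts as about the same. The calculation gives a barrier of 20.8 kcal/mol in the gas phase. In the conductor-like model acetonitrile leaves the barrier unchanged to the tenth of a kcal/mol and toluene leaves it unchanged to the tenth of a kcal/mol: both count as about the same as in the gas phase. In SMD acetonitrile lowers the barrier by 0.4 kcal/mol and toluene lowers it by 0.6 kcal/mol: the first counts as about the same as in the gas phase. Between the conductor-like model and SMD the barrier differs most for toluene: by 0.6 kcal/mol, SMD's being the lower. Charges are IAO charges. The labelled atoms are the diazo carbon C2, the nitrogens N8 and N3 of the diazo group, and the alkene carbons C7 and C5: at them C2-C7 and N3-C5 form, and C2-N8 and C7-C5 drop to a single bond. At the transition state the labelled atoms bear 0.27 e less charge, signs aside, than at the reactant end of the path. Of every 100 steps computed alike whose labelled atoms bear over 0.10 e less charge, signs aside, at the transition state, acetonitrile in the conductor-like model lowers the barrier in 31, leaves it about the same in 36 and raises it in 33: this step is one of the 36 with about the same barrier; in SMD acetonitrile leaves this step's barrier about the same.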